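`C[CH:9](N)[OH:6].[O:3]=[NH:8]`

Start with the ring, class: at the saddle point the reacting atoms form a ring of six, and you can walk round it yourself as C9, H9, O3, N8, H6, O6 and back to C9. Here is the whole step with its labels: `C[CH:9](N)[OH:6].[O:3]=[NH:8]>>C[C:9](N)=[O:6].[NH2:8][OH:3]`.

What sits where at the start? In `C[CH:9](N)[OH:6]` the carbon C9 carries a methyl group, an amino group, the hydrogen H9 and the hydroxyl oxygen O6, and O6 in turn carries H6. The partner `[O:3]=[NH:8]` is a nitrogen-oxygen double bond with one hydrogen on N8.

Now read the products. The carbon fragment leaves as `C[C:9](N)=[O:6]` and the other as `[NH2:8][OH:3]`. Which bonds have to change for that? Two hydrogens change owners. C9-H9 breaks and O3-H9 forms. O6-H6 breaks and N8-H6 forms. What happens to the two heavy-atom bonds of the ring? C9-O6 rises to a double bond. N8-O3 drops to a single bond. That makes six bonds that change, one for each edge of the ring.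

Where do the structures come from? The saddle point and the minima on both sides of it were optimised at B3LYP-D3(BJ)/def2-SVP in the gas phase. Every other level that you meet below is a single point on those geometries.

So what is open? How high is the barrier at the geometry's own level? How does the number move when the level changes? And does the reaction energy move with it?

You need a convention for the energies, and it is this: unless something else is named, an energy here is an electronic energy at B3LYP-D3(BJ)/def2-SVP in the gas phase, and a barrier is counted from the separated molecules. For the climb to the six-membered ring the calculation gives a barrier in electronic energy above the separated molecules at B3LYP-D3(BJ)/def2-SVP in the gas phase that comes to 11.3 kcal/mol. For the step as a whole it gives a -38.9 kcal/mol reaction energy in electronic energy between the separate, relaxed molecules of the two sides at B3LYP-D3(BJ)/def2-SVP in the gas phase.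

What happens when you take the dispersion term away? The calculation then gives a barrier in electronic energy above the separated molecules at B3LYP/def2-SVP//B3LYP-D3(BJ)/def2-SVP in the gas phase that comes to 14.0 kcal/mol. The term has its own entry in the calculation: at B3LYP-D3(BJ)/def2-SVP, in electronic energy, the D3(BJ) dispersion term lowers the barrier, counted from the separated molecules, by 2.8 kcal/mol. The reaction energy comes out as a -39.5 kcal/mol reaction energy in electronic energy between the separate, relaxed molecules of the two sides at B3LYP/def2-SVP//B3LYP-D3(BJ)/def2-SVP in the gas phase.

Turn to the next level. There the calculation gives a barrier in electronic energy above the separated molecules at M06-2X/def2-TZVP//B3LYP-D3(BJ)/def2-SVP in the gas phase that comes to 25.4 kcal/mol. Set against the geometry's own level, in electronic energy in the gas phase, the change from B3LYP-D3(BJ)/def2-SVP to M06-2X/def2-TZVP//B3LYP-D3(BJ)/def2-SVP raises the barrier, counted from the separated molecules, by 14.2 kcal/mol. And the reaction energy? The calculation gives a -38.8 kcal/mol reaction energy in electronic energy between the separate, relaxed molecules of the two sides at M06-2X/def2-TZVP//B3LYP-D3(BJ)/def2-SVP in the gas phase.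

One level is left. For the reaction energy the calculation gives a -38.4 kcal/mol reaction energy in electronic energy between the separate, relaxed molecules of the two sides at ωB97M-V/def2-TZVP//B3LYP-D3(BJ)/def2-SVP in the gas phase. For the climb it gives a barrier in electronic energy above the separated molecules at ωB97M-V/def2-TZVP//B3LYP-D3(BJ)/def2-SVP in the gas phase that comes to 26.5 kcal/mol. Set against the geometry's own level once again, in electronic energy in the gas phase, the change from B3LYP-D3(BJ)/def2-SVP to ωB97M-V/def2-TZVP//B3LYP-D3(BJ)/def2-SVP raises the barrier, counted from the separated molecules, by 15.3 kcal/mol.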